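`N#C[C:6]#[N+:5][O-:8].CN(c1ccccc1)[C:7]#[N:9]`

The ring to keep in view has five atoms: C6, N5, O8, C7 and N9, in that order around, with C6-N9 and O8-C7 as the two links still missing. The step as drawn is `N#C[C:6]#[N+:5][O-:8].CN(c1ccccc1)[C:7]#[N:9]>>CN(c1ccccc1)[c:7]1[o:8][n:5][c:6](C#N)[n:9]1`. As drawn, from left to right, this step is a 1,3-dipolar cycloaddition of a nitrile oxide to a cyano group. Partner A is `N#C[C:6]#[N+:5][O-:8]`, which bears N5, C6 and O8, and partner B is `CN([C:7]#[N:9])c1ccccc1`, which bears C7 and N9.

In partner A, N5 carries a formal plus charge, O8 a formal minus charge, and C6 bears a cyano group that stays untouched in the product. In partner B, C7 is bonded to a nitrogen with a methyl and a phenyl group, and N9 is the end of the cyano group. Two new bonds have to form, C6-N9 and O8-C7, and they close the ring. Nothing comes apart in the drawing: C6 and N5, C7 and N9, N5 and O8 all stay bonded, now as ring bonds.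

Open points for these notes: do the two links come in one go or in separate stretches, how far has each come at the saddle point, which partner supplies electrons, what does bending cost, how high is the barrier, and where does the step end? Notation for the rest: the charges are IAO charges and the bond orders are of Wiberg's kind, in the IAO basis, at B3LYP-D3(BJ)/def2-SVP.

Does the ring close in a single run? Here along the path the bonds change in one stage. In what order do the two links move? Along the path C6-N9 changes before O8-C7.

How long are they at the top? The saddle point shows C6-N9 at 1.96 Å and O8-C7 at 2.52 Å at the transition state. For comparison, the finished ring closes with C6-N9 measuring 1.37 Å at the product end of the path and O8-C7 measuring 1.35 Å. How far along is that in bonding terms? C6-N9 has made 28% of its change in bond order at the transition state, and O8-C7 has made 12% of its change in bond order. Over both links, the two forming bonds have made 20% of their change in bond order on average, and the saddle point is early. And the bonds already there in the partners? The same structure carries a C6-N5 bond order of 1.98 at the transition state, an N9-C7 bond order of 2.47 and an N5-O8 bond order of 1.42.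

Which partner gives electrons? Partner B has given up 0.12 e of charge at the transition state, and partner A has taken up 0.12 e of charge at the transition state.

Now the energies. The level is ωB97M-V/def2-TZVP//B3LYP-D3(BJ)/def2-SVP in the gas phase, the energies are given in electronic energy and a barrier is counted from the complex of the two partners, unless something else is named. How high is the climb? The calculation gives a barrier of 19.0 kcal/mol in electronic energy above the complex of the two partners at ωB97M-V/def2-TZVP//B3LYP-D3(BJ)/def2-SVP in the gas phase.

What does it cost to bend each partner into shape, and what comes back from their contact? In the calculation, the 21.4 kcal/mol of electronic energy to distort partner A, the 3.0 kcal/mol of electronic energy to distort partner B and the electronic interaction energy of -13.4 kcal/mol between them add up to the barrier of 11.0 kcal/mol in electronic energy above the separated molecules at B3LYP-D3(BJ)/def2-SVP in the gas phase.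

Where does the step end? The computed path closes with a -60.2 kcal/mol reaction energy in electronic energy between the minima at the two ends of the path at ωB97M-V/def2-TZVP//B3LYP-D3(BJ)/def2-SVP in the gas phase.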